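Which groups sit on the reacting atoms of `CC(C)[C:5](C)=[C:9]=O.C[CH:1]=[O:3]>>CC(C)[C@@:5]1(C)[C:9](=O)[O:3][C@@H:1]1C`? C5 bears a methyl group and an isopropyl group, and C1 bears a methyl group and a hydrogen. C9 bears neither: it has a double bond to C5 and a double bond to an oxygen. O3 has its double bond to C1 and nothing else.

The step drawn here, read from left to right, is a [2+2] cycloaddition of a ketene with a carbonyl compound to a beta-lactone.

What stands on each side? The left side holds two molecules: the ketene, with its two alkyl groups on C5, and acetaldehyde, whose carbonyl group is C1 and O3. The right side holds one molecule, the beta-lactone, built on a four-membered ring.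

Which bonds are new? C5-C1 forms, joining the ketene carbon that bears the alkyl groups to the aldehyde carbon. C9-O3 forms, joining the central ketene carbon to the aldehyde oxygen.

Which bonds are gone? As drawn, no atom pair comes apart. C5-C9 drops to a single bond, and C1-O3 drops to a single bond.

What is new at the ring carbons? C5 has four carbon neighbours, and both C5 and C1 are drawn as stereocentres with a defined configuration.

The geometries come from B3LYP-D3(BJ)/def2-SVP and stay the same at both levels; the energies are electronic, in the gas phase; by reaction energy is meant the difference between the separate, relaxed molecules of the two sides.

This step's reaction energy is -34.0 kcal/mol at M06-2X/def2-TZVP and -35.8 kcal/mol at ωB97M-V/def2-TZVP: the reaction energy shifts by -1.8 kcal/mol.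

Within the class, over 383 counted steps, the same change of level shifts the reaction energy by -1.7 kcal/mol in the median, by -2.2 kcal/mol to -1.2 kcal/mol in eight of ten; this step is among those counted and lies inside that span.

For a further step of this class, the estimate of the reaction energy at ωB97M-V/def2-TZVP is the value at M06-2X/def2-TZVP less 1.7 kcal/mol, allowing 0.5 kcal/mol (how far that span reaches from its median); the margin is on the shift between the two levels alone, not on how accurate either level is.

Applied to this step, the rule turns -34.0 kcal/mol into -35.7 kcal/mol (less 1.7 kcal/mol), against -35.8 kcal/mol at ωB97M-V/def2-TZVP; the two values lie 0.1 kcal/mol apart, inside the margin.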